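For the reaction `O[C@H]1[C@H]([OH:5])C[C@]2(C(=C1)C=CC(=O)[C@@H]2C)C.c1(cc[n+:8](cc1)[C:3](C)=O)N(C)C.O=[C:2](C)[O-:6]>>[C:3](C)(=O)[O:5][C@@H]1C[C@]2(C)[C@H](C(C=CC2=C[C@H]1O)=O)C.[C:2](C)([OH:6])=O.c1c(cc[n:8]c1)N(C)C`, which bonds change, how large is the barrier, and how long are the changing bonds at the saddle point?

The substrate carries two hydroxyl groups on neighbouring ring carbons, and the labelled one consists of O5 and H5. In the acetyl dimethylaminopyridinium, the acetyl carbon C3 is bonded to the ring nitrogen N8, which bears the positive charge. The acetate bears its negative charge on O6. In the products, O5 is bonded to C3, the former H5 is bonded to O6, and N8 is a neutral ring nitrogen. So O5-C3 and H5-O6 form, while C3-N8 and O5-H5 break. The step is an acyl transfer from an acyl pyridinium ion to an alcohol, with a carboxylate taking the proton.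

The forecaster had the structures, the bonds that change, the method and what was asked, but no number. The forecaster reasoned that the dimethylamino group would donate into the ring and strengthen the bond from N8 to the acyl carbon. That should make the pyridine a less eager leaving group and should raise the barrier somewhat. The forecaster argued that a naked acetate would be a powerful base in the gas phase. The forecaster concluded that such a base should hold the barrier down.

The forecaster pictured a nearly tetrahedral acetyl carbon at the transition state. It expected C3-N8 to be clearly stretched and unbroken there. It reasoned that the leaving group would depart mainly after the new carbon-oxygen bond had largely formed. It thought that the proton should have moved a good distance toward O6, since acetate would be so basic in the gas phase. The forecaster inferred that O5-H5 should be stretched, with H5 near the middle and somewhat closer to O5.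

The structures and energies were produced by OrbMol v2, which is a neural network potential. The potential was built to copy ωB97M-V with def2-TZVPD. A small network trained on similar steps at the potential's target DFT level corrected each electronic energy. Barriers count from the minimum at the start of the path, in gas-phase electronic energy; in that minimum the molecules form one complex.

The calculation shows a 4.5 kcal/mol barrier. The blind guess of 8.0 kcal/mol for the barrier lies 3.5 kcal/mol over the calculated value. The step as a whole comes with a -20.5 kcal/mol reaction energy, between the minima at either end, where the products stay together as one complex. The start is one located arrangement of the partners, in one conformer, which need not be the lowest.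

Now the geometry. The carbon-oxygen bond being made shows an O5-C3 distance of 2.05 Å at the transition state, and beside it stands an O5-C3 distance of 1.35 Å at the product end. The bond being made from H5 to the acetate oxygen shows H5-O6 of length 1.20 Å at the saddle, and beside it stands an H5-O6 distance of 0.98 Å at the path's end.

The Wiberg bond orders stem from GFN2-xTB. The optimised structure gives these two bonds a bond order of 0.25 for O5-C3 in the transition state and a bond order of 0.43 for H5-O6. Within the acetate, the same structure has a bond order of 1.34 for C2-O6.

The pyridine nitrogen remains bound to the acetyl carbon with a bond order of 0.85 for C3-N8. Its two computed lengths are a C3-N8 distance of 1.48 Å at the path's start and a C3-N8 distance of 1.52 Å in the transition structure. The forecast of 1.80 Å for C3-N8 is 0.28 Å longer than the calculated value.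

The hydroxyl bond to the proton carries a bond order of 0.39 for O5-H5. Its two computed lengths are an O5-H5 distance of 1.01 Å at the path's start and an O5-H5 distance of 1.21 Å at the saddle. The guess of 1.20 Å for O5-H5 is 0.01 Å shorter than the calculated value. Zero-point energy is not part of the electronic energies, while a hydrogen moves in this step. A hydrogen bond that is not drawn joins a hydroxyl hydrogen that stays on its atom to a carbonyl oxygen (one bond from C3) at the saddle point and at the end. At the end of this path the pyridine has left the carbon; a shallow tetrahedral adduct on the way is not ruled out at the reference level.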